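`[N-:8]=[N+:7]=[O:5].C/[CH:1]=[CH:9]/OC(F)(F)F>>C[C@@H:1]1[O:5][N:7]=[N:8][C@H:9]1OC(F)(F)F`

`[N-:8]=[N+:7]=[O:5].C/[CH:1]=[CH:9]/CC#N>>C[C@@H:1]1[O:5][N:7]=[N:8][C@H:9]1CC#N`

Each of the two reactions drawn here, read from left to right, is a 1,3-dipolar cycloaddition of nitrous oxide to an alkene.

The single change between the two structures is the group on C9: the trifluoromethoxy member carries a trifluoromethoxy group there, bonded through its oxygen, and the cyanomethyl member carries a cyanomethyl group, bonded through its methylene carbon. The rest of the drawing is shared. One partner is nitrous oxide, a chain of three atoms with N7 in the middle, N8 at one end and O5 at the other, drawn with a positive charge on N7 and a negative charge on N8. The other partner is an alkene with a C1-C9 double bond, trans as drawn, and a methyl group on C1. In both members two bonds form: O5-C1 and N8-C9. O5-N7 drops to a single bond, and C1-C9 drops to a single bond. No atom leaves. The varied group sits directly on C9, an atom that gains a bond, and it stays there in the product. Each product is a ring of five atoms, C1, O5, N7, N8 and C9, with a double bond between N7 and N8 and the methyl group still on C1.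

The geometries come from B3LYP-D3(BJ)/def2-SVP for both levels; no lower barrier is named where the two lie within 1.0 kcal/mol; the two barriers have the same kind of zero: the separated molecules; the barriers are given in electronic energy, in the gas phase.

The barriers at B3LYP-D3(BJ)/def2-SVP are 27.6 kcal/mol for the trifluoromethoxy member and 23.8 kcal/mol for the cyanomethyl member, a gap of 3.8 kcal/mol with the cyanomethyl member as the lower.

The trifluoromethoxy member comes to a barrier of 31.3 kcal/mol at B3LYP-D3(BJ)/def2-TZVP, the cyanomethyl member to one of 27.2 kcal/mol; between the two lies a gap of 4.1 kcal/mol, the cyanomethyl member being the lower.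

The change from B3LYP-D3(BJ)/def2-SVP to B3LYP-D3(BJ)/def2-TZVP moves the trifluoromethoxy member's barrier by +3.7 kcal/mol and the cyanomethyl member's by +3.4 kcal/mol; the cyanomethyl member's barrier less the trifluoromethoxy member's makes a gap of -3.8 kcal/mol before the change and of -4.1 kcal/mol after, a move of 0.3 kcal/mol.

With 214 pairs of 201 reactions of this class counted, a gap moves by 0.2 kcal/mol in the median where a barrier moves by 3.3 kcal/mol (sizes alone), and by 0.5 kcal/mol or less in eight pairs of ten; of the 120 pairs whose gap is called at B3LYP-D3(BJ)/def2-SVP, the order at B3LYP-D3(BJ)/def2-TZVP is the same in 111, the reverse in none and too close to call in 9; the count takes in this pair too.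

If a further pair of this class is in question, the gap at B3LYP-D3(BJ)/def2-TZVP is estimated as the gap at B3LYP-D3(BJ)/def2-SVP, plus or minus 0.5 kcal/mol in eight cases of ten; the barriers themselves move at least twice as far: 3.3 kcal/mol in the median against 0.2 kcal/mol; the 0.5 kcal/mol comes from the spread of the gaps' moves and says nothing of the error of either level.

With 0.3 kcal/mol, the move of this pair's gap lies within the allowance of 0.5 kcal/mol; the order of the two holds, with the cyanomethyl member the lower at B3LYP-D3(BJ)/def2-SVP as at B3LYP-D3(BJ)/def2-TZVP.

How often such an estimate holds was counted on some computed cases of the class; for further cases it may hold less often.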